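`C[O:3][C:4](C)(C)[CH:2](N)[CH2:6]N`

Which bonds have to be made and broken among C2, O3, C4 and C6? Read them off the drawing: `C[O:3][C:4](C)(C)[CH:2](N)[CH2:6]N>>C[O:3][CH:2](N)[C:4](C)(C)[CH2:6]N`. A carbon-carbon bond forms, a carbon-oxygen bond forms, a carbon-carbon bond breaks and a carbon-oxygen bond breaks: this step and the other members of its class, steps that start from one molecule, taken from two public data sets and computed anew, share this pattern of bonds. The sorting looks at the changing bonds and at which of them share an atom, at nothing beyond in the molecule; the members hold up to 10 non-hydrogen atoms.

Take the reactant, an open chain. C4 carries O3, the oxygen of a methoxy group, along with two methyl groups and C2, and it has no hydrogen on it. C2 carries one hydrogen and a primary amino group, and its remaining bond runs to C6. C6 is a methylene carbon with an amino group of its own. What has to happen? C4-O3 breaks and C2-C6 breaks; C2-O3 forms and C4-C6 forms. How many bonds does each reacting atom have at stake? Two apiece: each of C2, O3, C4 and C6 holds two of the four changing bonds. And how do these atoms stand at the saddle point? The reacting atoms form a ring of four atoms, running C2, O3, C4, C6. What is new in the product? C2 now bears O3 and its amino group on one carbon, and C4 now bears C6 and its two methyl groups.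

B3LYP-D3(BJ)/def2-SVP, gas phase, for energies, geometries and harmonic frequencies alike; in this class one molecule passes through the saddle point, and both barriers count from the minimum at the reactant end of the path. The energy that vibrations keep at absolute zero, the zero-point energy, differs between starting point and saddle point: that difference is added to the electronic barrier. With zero-point energy the barrier of this step reads 68.7 kcal/mol, in electronic energy 73.8 kcal/mol: they differ by the correction, -5.1 kcal/mol. Counted over 92 of the class's steps, the correction has a median of -4.3 kcal/mol; the middle four fifths reach from -5.2 kcal/mol to -3.1 kcal/mol; the step told here lies inside that range. The rule to carry over: electronic barrier less 4.3 kcal/mol gives the barrier with zero-point energy, within 1.2 kcal/mol for at least four in five counted steps. Here: 73.8 kcal/mol less 4.3 kcal/mol leaves 69.5 kcal/mol, against 68.7 kcal/mol computed: 0.8 kcal/mol apart, inside the margin. On the same geometries the more reliable ωB97M-V/def2-TZVP gives this step an electronic barrier of 82.7 kcal/mol.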